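`C=[C:5](C)[CH2:1][C:8](N)=[O:3]`

C5-O3 has to be made and C1-C5 has to be broken in `C=[C:5](C)[CH2:1][C:8](N)=[O:3]>>C=[C:5](C)[O:3][C:8](N)=[CH2:1]`. What is called its class here: steps of two public data sets, computed anew, whose bonds form, break and change in order between the same elements and in the same pattern as this one's. The reactant is a primary amide. Its carbonyl carbon C8 carries the amino group and the doubly bonded oxygen O3, and a further single bond joins C8 to the methylene carbon C1. C1 bears two hydrogens and links C8 to C5. C5 is an alkene carbon: it carries a methyl group and a double bond to a terminal methylene group. C5, that methyl group and that terminal methylene group make up an isopropenyl group, attached through C5 to C1.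

In the step, C1-C5 breaks and C5-O3 forms: the isopropenyl group passes from carbon C1 to oxygen O3, and C5 keeps its methyl group and its double bond to the terminal methylene group. C1-C8 rises to a double bond, and C8-O3 drops to a single bond. No hydrogen atom changes its place. The product is an ether in which O3 bridges the isopropenyl group and C8; C8 still bears the amino group, and C1 is now a terminal methylene carbon. Neither structure as drawn carries a formal charge or a ring. At the saddle point the reacting atoms C1, C5, O3 and C8 form a ring of four atoms.

Geometries from B3LYP-D3(BJ)/def2-SVP; on them electronic energies in the gas phase, barriers from the minimum at the reactant end of the path. 87.5 kcal/mol at M06-2X/def2-TZVP, 86.2 kcal/mol at ωB97M-V/def2-TZVP: this step's barrier moves by -1.3 kcal/mol between the two. Among the 241 steps of its class computed alike the median move is -0.4 kcal/mol; between -1.3 kcal/mol and +0.7 kcal/mol lie eight of ten: this step lies at the lower edge of that span. The class's median move, -0.4 kcal/mol, is small: what counts on a next step of this class computed alike is the allowance: the barrier at M06-2X/def2-TZVP with the median added came within 1.1 kcal/mol of the barrier at ωB97M-V/def2-TZVP in eight of ten or more of these steps. For this step the sum is 87.1 kcal/mol and the barrier at ωB97M-V/def2-TZVP 86.2 kcal/mol: 0.9 kcal/mol apart, within the allowance; without the median added the miss is 1.3 kcal/mol; this step is itself among the 241 steps counted.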